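`O=[C:4]=[CH:3]Br.FC(F)[CH:7]=[O:6]>>O=[C:4]1[C@H:3](Br)[C@H:7](C(F)F)[O:6]1`

`O=[C:4]=[CH:3]F.FC(F)[CH:7]=[O:6]>>O=[C:4]1[C@H:3](F)[C@H:7](C(F)F)[O:6]1`

The two reactions shown share their class: either one, taken from left to right as drawn, is a [2+2] cycloaddition of a ketene with a carbonyl compound to a beta-lactone.

The bromo member has a bromine atom on C3 where the fluoro member has a fluorine atom, and that is the one change between the two drawings. On the left-hand side of each reaction stand two molecules: the ketene, with C3 doubly bonded to C4, and the aldehyde, with C7 doubly bonded to O6 and a difluoromethyl group on C7. On the right-hand side stands one molecule, the beta-lactone, whose ring has four atoms. Two bonds form in both reactions: C3-C7 and C4-O6. C3-C4 drops to a single bond, and C7-O6 drops to a single bond. The changed halogen sits directly on C3, an atom whose bonds change. In the ketene, C3 is one end of the double bond to C4; in the beta-lactone, C3 is a ring carbon joined to C4 and C7.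

Right-hand side less left-hand side, taken between the separate, relaxed molecules of the two sides: that is either member's reaction energy; the reaction energies compared come from the single level B3LYP-D3(BJ)/def2-SVP, for the gas phase; structures are not part of the comparison: reactants and products are those of B3LYP-D3(BJ)/def2-SVP, and so are the harmonic frequencies; reaction energies are ranked with their signs, the more negative being the lower, and not ranked at 1.0 kcal/mol or less apart; in the free energies the temperature is 298.15 K and each molecule is an ideal gas at 1 atm; both reactions join two molecules into one; the entropy lost with the free motion of two molecules enters only the free energy, with a plus sign. The reaction energies in electronic energy are -38.9 kcal/mol (the bromo member) and -47.6 kcal/mol (the fluoro member); the two differ by 8.7 kcal/mol, with the fluoro member the lower. The bromo member has a reaction energy of -20.7 kcal/mol in free energy, the fluoro member one of -29.4 kcal/mol: the fluoro member is lower in reaction energy by 8.7 kcal/mol. The difference, the fluoro member's reaction energy less the bromo member's, is itself a reaction energy: that of a formal exchange, the fluoro member's reaction run forwards and the bromo member's run backwards. As the kind of energy changes, the bromo member's reaction energy shifts by +18.2 kcal/mol, the fluoro member's by +18.2 kcal/mol: the difference stays at -8.7 kcal/mol, the same to the tenth. The count for this class covers 461 pairs built from 357 reactions: one reaction energy shifts by 18.1 kcal/mol and a pair's difference by 0.3 kcal/mol (median sizes); in eight pairs out of ten the difference changes by 0.7 kcal/mol at most; a lower member is named in electronic energy in 393 pairs; in free energy that member stays lower in 378, gives way in none, and the call is too close in 15; this pair is part of that count. On a further pair from this class, estimate the difference in free energy by the one in electronic energy; eight times out of ten the two lie within 0.7 kcal/mol; the lower member stays the lower in 378 of 393 pairs that can be ranked; for a single reaction energy the median shift is 18.1 kcal/mol, two times the difference's 0.3 kcal/mol or more; agreement between the two settings is counted; the accuracy of the harmonic treatment is a separate matter. The rule holds exactly here: the difference is the same to the tenth at both settings; the ranking is the same both times: the fluoro member lies lower in electronic energy and in free energy.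

How often such an estimate holds was counted on some computed cases of the class; for further cases it may hold less often.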